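`CO[C:9]1=[C:8](O[Si](C)(C)C)[CH2:6][S:7](=O)(=O)[CH2:5]1>>CO[C:9]([C:8](O[Si](C)(C)C)=[CH2:6])=[CH2:5].O=[S:7]=O`

`CO[C:9]1=[C:8](F)[CH2:6][S:7](=O)(=O)[CH2:5]1>>CO[C:9]([C:8](F)=[CH2:6])=[CH2:5].O=[S:7]=O`

The two reactions shown share their class: either one, taken from left to right as drawn, is a cheletropic loss of sulfur dioxide from a 3-sulfolene to a diene.

The single change between the two reactions is the group on C8: a trimethylsiloxy group, attached through its oxygen, in the trimethylsiloxy member, and a fluorine atom in the fluoro member. Each left-hand side is one molecule, a five-membered ring of four carbons and one sulfur, with two oxygens on the sulfur and one carbon-carbon double bond in the ring. The ring atoms, in sequence, are S7, C5, C9, C8 and C6, and C9 bears a methoxy group. Each right-hand side is two molecules: an open-chain diene and sulfur dioxide, which holds S7. In both reactions C6-S7 breaks and C5-S7 breaks. C6-C8 rises to a double bond, C9-C5 rises to a double bond, and C8-C9 drops to a single bond. C5 and C6 are the two methylene ends of the diene. On the left-hand side the varied group stands on C8, an atom of both C6-C8 and C8-C9, and next to C6, which carries S7. On the right-hand side it stands on C8 as an inner carbon of the diene.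

One definition serves both members: right-hand side less left-hand side, taken between the separate, relaxed molecules of the two sides; a difference of 1.0 kcal/mol or less is too close to call; above that, the lower reaction energy is the more negative or less positive one; the four reaction energies are electronic energies, computed for the gas phase; structures are not part of the comparison: reactants and products are those optimised at B3LYP-D3(BJ)/def2-SVP for both levels.

At B3LYP-D3(BJ)/def2-SVP, 3.9 kcal/mol is computed as the reaction energy of the trimethylsiloxy member, -0.6 kcal/mol as that of the fluoro member: a difference of 4.5 kcal/mol, and the fluoro member lies lower.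

At ωB97M-V/def2-TZVP the reaction energy of the trimethylsiloxy member is 11.8 kcal/mol and that of the fluoro member 9.5 kcal/mol, so that the fluoro member lies 2.3 kcal/mol lower.

Run the fluoro member's reaction forwards and the trimethylsiloxy member's backwards, on paper: the energy of that exchange is the fluoro member's reaction energy less the trimethylsiloxy member's.

The step from B3LYP-D3(BJ)/def2-SVP to ωB97M-V/def2-TZVP changes the reaction energy of the trimethylsiloxy member by +7.9 kcal/mol and that of the fluoro member by +10.1 kcal/mol; with its sign, the difference is -4.5 kcal/mol before and -2.3 kcal/mol after the change, 2.2 kcal/mol apart.

In this class, where 397 pairs of 293 reactions are counted, the median sizes are 9.1 kcal/mol for the shift of a reaction energy and 0.7 kcal/mol for the change of a difference; in eight pairs out of ten the change stays at 1.5 kcal/mol or less; 300 pairs can be ranked at B3LYP-D3(BJ)/def2-SVP, and at ωB97M-V/def2-TZVP the ranking is unchanged in 269, reversed in none and lost, as too close, in 31; this pair is part of that count.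

Looking ahead to the next pair of this class, the difference at B3LYP-D3(BJ)/def2-SVP is kept as the estimate at ωB97M-V/def2-TZVP, with 1.5 kcal/mol either way covering eight cases out of ten; the ranking is kept in 269 of 300 ranked pairs; one reaction energy alone shifts by 9.1 kcal/mol in the median, at least double the 0.7 kcal/mol of a difference; what is measured is the change of level, not the error of either level.

This pair's own difference changes by 2.2 kcal/mol between the two settings, outside the rule's 1.5 kcal/mol; at B3LYP-D3(BJ)/def2-SVP as at ωB97M-V/def2-TZVP, the lower reaction energy belongs to the fluoro member.

How often such an estimate holds was counted on some computed cases of the class; for further cases it may hold less often.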